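Look at the groups around the reacting atoms in `C[C:9](=[CH2:8])[C-:7](c1ccccc1F)[N+:3](C)=[CH2:5]>>C[C:9]1=[C:7](c2ccccc2F)[N:3](C)[CH2:5][CH2:8]1`. What sits on C7? You find the negative formal charge and an ortho-fluorophenyl group, and C7 is bonded to both N3 and C9. N3 carries the positive formal charge and a methyl group, and it has a double bond to the methylene end C5. C9 carries a methyl group and has a double bond to the other methylene end, C8. Now you have two methylene ends at the far sides of one chain, C5 and C8.

As drawn, from left to right, this step is a 1,5-electrocyclisation of a C-vinyl azomethine ylide.

What must change in the drawing? C5-C8 forms, and that is the one new bond. C7-C9 rises to a double bond, while N3-C5 and C9-C8 each drop to a single bond. The product, as drawn, holds a five-membered ring with N3 in it.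

The saddle point and the minima on both sides were optimised at B3LYP-D3(BJ)/def2-SVP, and every other level here is a single point on those geometries. Two questions are open, then. How high is the barrier at the level of the geometry? And how far does that number differ at the other levels?

Unless something else is named, barriers are counted from the reactant at its lowest located minimum and given in electronic energy, in the gas phase, at B3LYP-D3(BJ)/def2-SVP.

Start with the geometry's own level, where the calculation gives a barrier of 10.5 kcal/mol at B3LYP-D3(BJ)/def2-SVP in the gas phase, in electronic energy, above the reactant at its lowest located minimum. For the whole step you get a reaction energy of -42.9 kcal/mol at B3LYP-D3(BJ)/def2-SVP in the gas phase, in electronic energy, between the reactant and the product, each at its lowest located minimum.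

Now keep the structures and change the level. What comes from M06-2X/6-31G(d)? The single points give a barrier of 10.7 kcal/mol at M06-2X/6-31G(d)//B3LYP-D3(BJ)/def2-SVP in the gas phase, in electronic energy, above the reactant at its lowest located minimum. The whole step comes out with a reaction energy of -49.7 kcal/mol at M06-2X/6-31G(d)//B3LYP-D3(BJ)/def2-SVP in the gas phase, in electronic energy, between the reactant and the product, each at its lowest located minimum. And the shift in the barrier? With B3LYP-D3(BJ)/def2-SVP as the reference, M06-2X/6-31G(d)//B3LYP-D3(BJ)/def2-SVP moves the barrier, counted from the reactant at its lowest located minimum, by no more than 0.2 kcal/mol, in electronic energy in the gas phase: the two values count as about the same.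

Next take ωB97M-V/def2-TZVP. Here you read a barrier of 8.9 kcal/mol at ωB97M-V/def2-TZVP//B3LYP-D3(BJ)/def2-SVP in the gas phase, in electronic energy, above the reactant at its lowest located minimum. For the whole step there is a reaction energy of -49.9 kcal/mol at ωB97M-V/def2-TZVP//B3LYP-D3(BJ)/def2-SVP in the gas phase, in electronic energy, between the reactant and the product, each at its lowest located minimum. What is the shift this time? With B3LYP-D3(BJ)/def2-SVP as the reference, ωB97M-V/def2-TZVP//B3LYP-D3(BJ)/def2-SVP gives a barrier, counted from the reactant at its lowest located minimum, that is 1.6 kcal/mol lower, in electronic energy in the gas phase.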